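`CC(=O)[N-:8]/[N+:2](C)=[N:5]/C.C/[CH:6]=[CH:1]/CC#N`

The bonds to look at are N5-C1, N8-C6, N5-N2 and C1-C6, all four read from the labelled reaction `CC(=O)[N-:8]/[N+:2](C)=[N:5]/C.C/[CH:6]=[CH:1]/CC#N>>CC(=O)[N:8]1[N:2](C)[N:5](C)[C@H:1](CC#N)[C@H:6]1C`. The step drawn here, read from left to right, is a 1,3-dipolar cycloaddition of an azimine to an alkene.

What are the two molecules? The one on the left, `CC(=O)[N-:8]/[N+:2](C)=[N:5]/C`, is an open chain of three nitrogen atoms, N8, N2 and N5. N8 carries a formal negative charge and N2 a formal positive charge, and N2 is joined to N5 by a double bond, while N8 is joined to N2 by a single bond. The two formal charges cancel, so the molecule as a whole is neutral. The other molecule, `C/[CH:6]=[CH:1]/CC#N`, is an open-chain alkene with its double bond between C6 and C1, and the two substituents on that bond stand trans as drawn.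

Which groups sit at the reacting atoms? N8 bears an acetyl group, attached through its carbonyl carbon. N2 bears a methyl group, and N5 bears a methyl group as well. C6 bears one hydrogen and a methyl group. C1 bears one hydrogen and a cyanomethyl group, a methylene that links C1 to the cyano group.

Which end of the nitrogen chain meets which carbon? The labels settle that. N5, with its methyl group, goes to C1, the carbon with the cyanomethyl group. N8, with its acetyl group, goes to C6, the carbon with the methyl group.

What happens to each of the four bonds? N5-C1 forms, and N8-C6 forms. N5-N2 drops to a single bond, and C1-C6 drops to a single bond. Neither of these two breaks: N5 stays attached to N2, and C1 stays attached to C6.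

What comes out? The product is `CC(=O)[N:8]1[N:2](C)[N:5](C)[C@H:1](CC#N)[C@H:6]1C`, a saturated ring of five atoms, which run N8, N2, N5, C1, C6 around the ring and back to N8. Three neighbouring nitrogen atoms and two neighbouring carbon atoms make up the ring. Every group stays where it was: the acetyl group on N8, the methyl groups on N2 and N5, the cyanomethyl group on C1 and the methyl group on C6. C1 and C6 are now stereocentres, and the product carries no formal charge.

The transition state of this step has the endo shape.

How far a bond has come means the share that it has made of its change in Wiberg bond order between the path's two ends; energies are electronic, at B3LYP-D3(BJ)/def2-SVP, in the gas phase, counted from the complex of the two partners. 15.4 kcal/mol is the barrier, -27.4 kcal/mol the reaction energy. The saddle point in numbers: N5-C1 2.08 Å (bond order 0.43) and N8-C6 2.07 Å (bond order 0.39).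

On the mean the two forming bonds have come 42% of their way at the saddle point; the 45 steps of its class computed alike show a median of 39%, eight of ten between 35% and 41%: this step lies at the upper edge of that span, within a point of its end. Halved at the median of their reaction energies, -26.9 kcal/mol, these steps show a median of 38% at the saddle points of the more downhill half and of 40% in the other half: in this class the bonds have come less far at the saddle points of the more downhill steps; this step is of the more downhill half. Beside two other classes computed alike, from the most downhill on, each with its median reaction energy and the median of how far the bonds have come at its saddle points: 205 steps of the kind a 1,3-dipolar cycloaddition of a nitrile sulfide to an alkyne: -75.4 kcal/mol, 18%; this step's own class, 45 steps: -26.9 kcal/mol, 39%; 49 steps of the kind a loss of carbon monoxide from a pyrrole-2,3-dione to an imidoylketene: +39.7 kcal/mol, 75%. A next step of this step's class has 4 points to allow for around the class's median: eight of ten or more of its steps keep within that; less far the more downhill that next step is. At the more reliable ωB97M-V/def2-TZVP the median reaction energy for the 1,3-dipolar cycloaddition of a nitrile sulfide to an alkyne would be about -83 kcal/mol in place of -75.4 kcal/mol. At ωB97M-V/def2-TZVP the median reaction energy for the loss of carbon monoxide from a pyrrole-2,3-dione to an imidoylketene would be about +31 kcal/mol in place of +39.7 kcal/mol.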